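In `CC(C)[C:2](=[CH2:1])[CH2:3][O:4][S@:6](C)=O>>CC(C)[C:2]([CH2:1][S@@:6](C)(=O)=[O:4])=[CH2:3]`, C2 carries an isopropyl group and stands between the two methylene carbons C1 and C3, while a methyl group and an oxo oxygen sit on S6. As drawn, from left to right, this step is a [2,3] rearrangement of an allyl sulfinate to an allyl sulfone. The reactant is an ester of methanesulfinic acid: C3 is bound to O4, O4 is bound to S6, and C1 is the terminal methylene of the C1-C2 double bond. S6 has three neighbours, namely O4, the methyl carbon and the oxo oxygen, and it is a stereocentre as drawn. The product is a methyl sulfone: S6 carries the methyl group and two doubly bonded oxygen atoms, one of which is O4, and its fourth neighbour is C1. The new bond is C1-S6, which joins a methylene carbon to sulfur, and C3-O4 is gone. C1-C2 drops to a single bond, C2-C3 rises to a double bond, and O4-S6 rises to a double bond. In the product, C1 is a methylene carbon between C2 and S6, and C3 is the terminal methylene of the alkene. Electronic energies in the gas phase are used throughout; by reaction energy is meant the difference between the reactant and the product, each at its lowest located minimum; one set of geometries, optimised at B3LYP-D3(BJ)/def2-SVP, serves both levels. This step's reaction energy reads -11.5 kcal/mol at M06-2X/def2-TZVP and -13.2 kcal/mol at ωB97M-V/def2-TZVP: a shift of -1.7 kcal/mol. Over 97 counted steps of this class, the shift has a median of -2.1 kcal/mol, eight of ten from -2.4 kcal/mol to -1.8 kcal/mol; among those counted, this step lies over that span. As to a further step of the class, its reaction energy at M06-2X/def2-TZVP less 2.1 kcal/mol stands for the one at ωB97M-V/def2-TZVP, usually to within 0.3 kcal/mol (how far the span above reaches from its median); the margin tells how well the one level can stand in for the other in this class, not how accurate either is. Applied to this step, the rule turns -11.5 kcal/mol into -13.6 kcal/mol (less 2.1 kcal/mol); at ωB97M-V/def2-TZVP the calculation gives -13.2 kcal/mol, a gap of 0.4 kcal/mol, outside the margin.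

How often such an estimate holds was counted on some computed cases of the class; for further cases it may hold less often.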